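`O=[S:1]1(=O)[CH2:2][CH:5]=[CH:3][C@@H:6]1C1CCCC1>>O=[S:1]=O.C1CCC(/[CH:6]=[CH:3]\[CH:5]=[CH2:2])C1`

`O=[S:1]1(=O)[CH2:2][CH:5]=[CH:3][C@@H:6]1c1cccc(F)c1>>O=[S:1]=O.Fc1cccc(/[CH:6]=[CH:3]\[CH:5]=[CH2:2])c1`

As drawn, from left to right, either reaction is a cheletropic loss of sulfur dioxide from a 3-sulfolene to a diene.

In the cyclopentyl member and the 3-fluorophenyl member alike, the reactant is a cyclic sulfone with five atoms in its ring and two oxygens on its sulfur. The ring runs through S1, C2, C5, C3 and C6, with a double bond between C5 and C3. C2 is a methylene carbon bonded to S1, and C6, also bonded to S1, is a stereocentre bearing one hydrogen. For both members the drawing shows the same bond changes: C2-S1 and C6-S1 break, which frees S1 with its two oxygens as sulfur dioxide. Within the carbon chain, C2-C5 rises to a double bond, C3-C6 rises to a double bond, and C5-C3 drops to a single bond. The one group that is changed stands directly on C6, an atom that loses a bond. The cyclopentyl member has a saturated ring of five carbons there, and the 3-fluorophenyl member has a benzene ring with one fluorine, meta to the bond to C6. The second product of each reaction is an open-chain diene, with a methylene end at C2 and the changed group on the opposite end, at C6.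

Two barriers that lie 1.0 kcal/mol or less apart count as too close to call; both levels are asked on one set of geometries, optimised at B3LYP-D3(BJ)/def2-SVP; for either member a barrier is the height above the reactant at its lowest located minimum; every barrier below is an electronic energy in the gas phase.

For the cyclopentyl member the barrier at B3LYP-D3(BJ)/def2-SVP is 24.1 kcal/mol, for the 3-fluorophenyl member it is 19.2 kcal/mol; between the two lies a gap of 4.9 kcal/mol, the 3-fluorophenyl member being the lower.

At ωB97M-V/def2-TZVP one finds a barrier of 37.3 kcal/mol for the cyclopentyl member and of 34.7 kcal/mol for the 3-fluorophenyl member: the two lie 2.6 kcal/mol apart, and the 3-fluorophenyl member has the lower barrier.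

The cyclopentyl member's barrier moves by +13.2 kcal/mol from B3LYP-D3(BJ)/def2-SVP to ωB97M-V/def2-TZVP, the 3-fluorophenyl member's by +15.5 kcal/mol; with its sign, as the 3-fluorophenyl member's barrier less the cyclopentyl member's, the gap reads -4.9 kcal/mol and then -2.6 kcal/mol: a move of 2.3 kcal/mol.

Taking the counted pairs of the class together, 397 pairs of 293 reactions, barriers move by 13.9 kcal/mol in the median, gaps by 0.6 kcal/mol, each taken without its sign; in eight of ten pairs the gap moves by 1.1 kcal/mol at most; among the 225 pairs with a called gap at B3LYP-D3(BJ)/def2-SVP the order is the same at ωB97M-V/def2-TZVP for 188, the other way round for none and too close to call for 37; this pair is among those counted.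

As for a further pair of this class, the estimate of the gap at ωB97M-V/def2-TZVP is the gap at B3LYP-D3(BJ)/def2-SVP, to within 1.1 kcal/mol in eight cases of ten; a single barrier is another matter: its median move, 13.9 kcal/mol, is at least twice the gap's, 0.6 kcal/mol; what is counted is how the change of level carries through a pair, not the error of either level.

Here the gap moves by 2.3 kcal/mol and so lies beyond the 1.1 kcal/mol that eight of ten keep; and the order stands: the lower barrier is the 3-fluorophenyl member's at B3LYP-D3(BJ)/def2-SVP and at ωB97M-V/def2-TZVP.

How often such an estimate holds was counted on some computed cases of the class; for further cases it may hold less often.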